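The bonds to be broken in `C[C@@H]1[C@@H](CO)[C@H:4]2[CH:9]=[CH:3][C@@H:1]1[N:8]=[N:5]2>>C[C@@H]1[C@@H](CO)[CH:4]=[CH:9][CH:3]=[CH:1]1.[N:8]#[N:5]` are C1-N8 and N5-C4, and no bond forms between atoms that were apart in the reactant. The reactant is a single molecule built on a six-membered all-carbon ring that holds one carbon-carbon double bond. Two nitrogens, N8 and N5, joined to each other by a double bond, span this ring from C1 to C4. C1 and C4 each carry one hydrogen. On one side of the ring, these two atoms are linked through C3 and C9, the carbons of the ring double bond, and each of these carries one hydrogen. On the other side lie two saturated ring carbons: the one attached to C1 bears a methyl group, and the one attached to C4 bears a hydroxymethyl group. N8-N5 rises to a triple bond, and the pair of nitrogens leaves as dinitrogen, the second product. C9-C3 drops to a single bond, while C1-C3 and C4-C9 each rise to a double bond. The carbon product is a six-membered ring with two double bonds. C1 and C4 now bear no nitrogen. A card (a summary in numbers, counted over reactions of one class) of this reaction's class rests on 37 reactions that we have computed ourselves; each is, as drawn, a retro-Diels-Alder loss of dinitrogen from the bridged adduct of an azine and an alkene or allene; these reactions all start from the adduct of 3-methyl-1,2,4,5-tetrazine, pyridazine or a 1,2,4-triazine, and ethene, a monosubstituted alkene, an (E)-1,2-disubstituted alkene, a 1,1-disubstituted alkene or a cyclopropene; each holds 9 to 12 non-hydrogen atoms in all. The level is ωB97M-V/def2-TZVP//B3LYP-D3(BJ)/def2-SVP in the gas phase, the energies are electronic, and a barrier counts from the minimum at the reactant end of the path. The card's barriers have a median of 10.0 kcal/mol; eight of ten lie between 8.8 kcal/mol and 11.4 kcal/mol. Estimating each member by the median of all the others gives a mean absolute error of 0.8 kcal/mol, and 92% of the members come out within two kcal/mol. The card's estimate for this reaction, made without it, comes to 10.0 kcal/mol. The calculation on this reaction itself puts the barrier at 10.0 kcal/mol. The range of eight in ten of the card's barriers has this one inside it. Estimate and calculation agree to the tenth, where the card's mean error is 0.8 kcal/mol. Of the two breaking bonds the card counts, in each reaction, the shorter and the longer; at the saddle point, for the shorter breaking bond (C1-N8 here) the card's middle eight tenths run from 1.79 Å to 1.82 Å, the card's estimate is 1.81 Å, the calculated length 1.81 Å; for the longer breaking bond (N5-C4 here) the card's middle eight tenths run from 1.81 Å to 1.84 Å, the card's estimate is 1.83 Å, the calculated length 1.83 Å.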